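A: In `[CH2:4]=[CH:7][CH2:3][O:5][C:9](=[CH2:8])COC`, C9 bears the methoxymethyl group, O5 and a double bond to the methylene end C8. Beyond O5 stands an allyl chain: C3 is joined to C7, and C7 is double-bonded to C4. Those three carbons carry only hydrogens.

B: Which bonds must change?

A: C8-C4 forms and O5-C3 breaks. C9-O5 rises to a double bond and C3-C7 rises to a double bond. C8-C9 drops to a single bond and C7-C4 drops to a single bond. The end point is the ketone `C=CCCC(=O)COC`.

B: Where is the fork, then?

A: In the shape of the transition state. Both paths are the one reaction `COC[C:9]([O:5][CH2:3][CH:7]=[CH2:4])=[CH2:8]>>COC[C:9](=[O:5])[CH2:8][CH2:4][CH:7]=[CH2:3]`. C9, O5, C3, C7, C4 and C8 form a ring of six atoms at each transition state. That ring is a boat on one path and a chair on the other.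

B: What would one expect from the structures alone?

A: The forecaster thought that in the boat the two fragments would lie over each other. It expected the hydrogens on the terminal carbons to come close there. The forecaster reasoned that in the chair the fragments would sit staggered, with the new bonds well aligned. The forecaster argued that the methoxymethyl group on C9 should neither enlarge nor erase the difference between the shapes. It reasoned that the plain allyl part would bring no group to penalise the chair. The forecaster expected that the chair path would have the lower barrier. It guessed a size for the gap between the two barriers as well.

B: And the calculation?

A: The level is ωB97M-V/def2-TZVP//B3LYP-D3(BJ)/def2-SVP in the gas phase and the energies are given in electronic energy, unless something else is named; a barrier is counted from the reactant at its lowest located minimum. On the order of the two barriers, the blind forecast that the chair path would have the lower barrier holds: the barrier in electronic energy above the reactant at its lowest located minimum at ωB97M-V/def2-TZVP//B3LYP-D3(BJ)/def2-SVP in the gas phase on the chair path, 30.5 kcal/mol, is lower than that on the boat path, 34.0 kcal/mol. The blind forecast of 6.0 kcal/mol for the gap by which the chair path would lie below the other, both barriers taken in electronic energy above the reactant at its lowest located minimum at ωB97M-V/def2-TZVP//B3LYP-D3(BJ)/def2-SVP in the gas phase, came out 2.5 kcal/mol too large.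

B: What do the two paths share?

A: The reaction energy in electronic energy between the separate, relaxed molecules of the two sides at ωB97M-V/def2-TZVP//B3LYP-D3(BJ)/def2-SVP in the gas phase on the chair path, -21.0 kcal/mol, and that on the boat path, -21.0 kcal/mol, are about the same.

B: And the transition states themselves?

A: Bond orders are Wiberg bond orders in the IAO basis, at B3LYP-D3(BJ)/def2-SVP. The transition state is central in both paths. On that footing, the two paths are about the same in the share of its change in bond order that C8-C4 has made and the share of its change in bond order that O5-C3 has made, all at the transition state.

B: Then where do the geometries part?

A: The optimised structures carry lengths of 2.40 Å for C8-C4 and 1.94 Å for O5-C3 at the boat transition state and lengths of 2.34 Å for C8-C4 and 1.88 Å for O5-C3 at the chair transition state.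

B: Within the boat, how do the two bonds stand?

A: O5-C3 is further along than C8-C4 at the boat transition state.

B: And the breaking bond across the pair?

A: O5-C3 at the chair transition state, 1.88 Å, is shorter than that bond at the boat transition state, 1.94 Å.

B: Back to the energies. What separates the two paths?

A: The barrier in electronic energy above the reactant at its lowest located minimum at ωB97M-V/def2-TZVP//B3LYP-D3(BJ)/def2-SVP in the gas phase of the boat path lies 3.5 kcal/mol above that of the chair path. The chair path is favoured over the boat path, of the paths computed.

B: Is there a second set of barriers to set beside these?

A: The barrier in electronic energy above the reactant at its lowest located minimum at B3LYP-D3(BJ)/def2-SVP in the gas phase on the chair path, 25.9 kcal/mol, is lower than that on the boat path, 28.5 kcal/mol.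

B: Does the C8-C4 distance go along with the barrier here?

A: In this pair the lower barrier in electronic energy above the reactant at its lowest located minimum at ωB97M-V/def2-TZVP//B3LYP-D3(BJ)/def2-SVP in the gas phase goes with the shorter C8-C4 distance at the transition state.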